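Which bonds change in the step drawn as `[H]/[N:9]=[C:4](/[C:3](C)=[N:5]/C)[NH:7]C>>C[N:5]([C:3](C)=[C:4]=[NH:9])[NH:7]C`, and what correction and margin belong to its barrier?

C4 carries three neighbours as drawn: the imine nitrogen N9 with its hydrogen, the methylamino nitrogen N7, and C3. C3 in turn carries a methyl group and a double bond to N5, and N5 bears a methyl group of its own. In this step a nitrogen-nitrogen bond forms, a carbon-nitrogen bond breaks, a carbon-carbon single bond becomes a double bond and a carbon-nitrogen double bond becomes a single bond; the steps of its class, steps that start from one molecule, taken from a public data set and computed anew, all share this pattern of bonds between the same elements. The class takes in which changing bonds share an atom and leaves out all else in a structure; in size the members go up to 9 non-hydrogen atoms.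

The reactant is a single open-chain molecule, and neither side of the step carries a formal charge. Its backbone runs N9, C4, C3, N5, with N7 as a branch on C4, and N7 and N5 are linked through C4 and C3. N7 bears a hydrogen and a methyl group, and its third bond runs to C4. In the step N7 changes partner, from C4 to N5: the N7-C4 bond breaks and the N7-N5 bond forms. C4-C3 rises to a double bond and C3-N5 drops to a single bond. At the saddle point N7, C4, C3 and N5 form a four-membered ring, and N9 lies outside it. The new nitrogen-nitrogen bond in the product `C[NH:7][N:5](C)[C:3](C)=[C:4]=[NH:9]` joins two single-bonded nitrogen atoms, and N5 now bears its methyl group, C3 and N7. C4 now stands between two double bonds, one to C3 and one to N9.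

The two barriers told here count from the minimum at the reactant end of the path; in this class one molecule passes through the saddle point; all at B3LYP-D3(BJ)/def2-SVP, geometries and harmonic frequencies too, as an ideal gas at 298.15 K and 1 atm. A free energy of activation holds more than the electronic barrier: the changes in zero-point energy and thermal enthalpy, and the entropy change times minus the temperature. A correction of -0.8 kcal/mol leads from this step's barrier of 90.2 kcal/mol in electronic energy to 89.4 kcal/mol in free energy. 56 steps of the class are counted: their median correction is -1.5 kcal/mol, and four of five run from -2.5 kcal/mol to -0.6 kcal/mol; this step's correction lies inside that range. With 1.5 kcal/mol taken off, the electronic barrier met the barrier in free energy within 1.0 kcal/mol in at least four of five counted steps; the same serves for a further step of the class. What the median correction gives here, 88.7 kcal/mol, misses the computed 89.4 kcal/mol by 0.7 kcal/mol: inside the margin.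

How often such an estimate holds was counted on some computed cases of the class; for further cases it may hold less often.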